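The case opens at the reactant end of the path, with every bond as drawn on the left-hand side of `C/[N+:1]([CH2-:7])=[CH:5]/[C:6](C)=O.CN(C)[CH:9]=[CH2:3]>>CN(C)[C@H:9]1[CH2:7][N:1](C)[C@@H:5]([C:6](C)=O)[CH2:3]1`. As drawn, from left to right, this step is a 1,3-dipolar cycloaddition of an azomethine ylide to an alkene.

The dipole spans three atoms, C7, N1 and C5. N1 bears a methyl group and a formal positive charge, C7 is a methylene end with a formal negative charge, and C5 is double-bonded to N1 and carries the acetyl group through C6. In the alkene, C9 bears the dimethylamino group and C3 is a methylene end.

The product as drawn holds a five-membered ring with one nitrogen atom and two stereocentres. In it, C5 keeps the acetyl group, C9 keeps the dimethylamino group and N1 keeps its methyl group, while C3 and C7 are the methylene carbons of the ring. C5-C3 forms between the carbon that bears the acetyl group and the methylene end of the alkene. C7-C9 forms between the methylene end of the dipole and the carbon that bears the dimethylamino group. Within the alkene, C3-C9 drops to a single bond, as does N1-C5 within the dipole. The transition state on this path has the exo shape, with dimethylamino as the reference group, and the s-cis shape at the carbonyl group on C5.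

Here the level is B3LYP-D3(BJ)/def2-SVP in the gas phase, energies are told in electronic energy and a barrier is measured from the complex of the two partners, save where something else is named. By bond order is meant the Wiberg bond order in the IAO basis, by charge the IAO charge.

How far apart do C5 and C3 stand, and C7 and C9, at the opening of the stretch in which the bonds change? Once 1% of the stretch of the path in which the bonds change lies behind, the electronic energy at B3LYP-D3(BJ)/def2-SVP in the gas phase has come to 5.1 kcal/mol above the complex of the two partners; C5-C3 measures 2.80 Å (bond order 0.05), C7-C9 measures 2.74 Å (0.06).

Where does the transition state lie? The transition state comes at 46% of the stretch of the path in which the bonds change.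

How high is it? That saddle point carries a barrier of 15.1 kcal/mol above the complex of the two partners, in electronic energy at B3LYP-D3(BJ)/def2-SVP in the gas phase. Beside that figure stands a barrier of 17.0 kcal/mol above the complex of the two partners, in electronic energy at ωB97M-V/def2-TZVP//B3LYP-D3(BJ)/def2-SVP in the gas phase.

How much of the change in bond order have the two forming bonds made at this saddle point? The two forming bonds have made 38% of their change in bond order at the transition state, on average: by that measure (under 40% early, over 60% late) it is early; where it lies on the way, in per cent of the stretch, is another measure. Along the path the bonds change in one stage.

What do C5-C3 and C7-C9 measure on the other side of the transition state? Once 74% of the stretch of the path in which the bonds change lies behind, the electronic energy at B3LYP-D3(BJ)/def2-SVP in the gas phase has come to 3.4 kcal/mol above the complex of the two partners; C5-C3 measures 2.05 Å (bond order 0.66), C7-C9 measures 1.85 Å (0.78).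

The point at 74% of that stretch is not the path's end: its energy stands 32.0 kcal/mol above the minimum at the product end of the path. For the whole step the calculation gives a reaction energy that comes to -28.6 kcal/mol between the minima at the two ends of the path, in electronic energy at B3LYP-D3(BJ)/def2-SVP in the gas phase. This step's reaction energy is better taken from ωB97M-V/def2-TZVP, which on the same geometries gives -38.6 kcal/mol.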